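`C/[N:3]=[N+:4](\C)[N-:9]C(=O)C(F)(F)F.C=CC[CH:8]=[CH2:7]>>C=CC[C@H:8]1[N:3](C)[N:4](C)[N:9](C(=O)C(F)(F)F)[CH2:7]1`

`CC(=O)[N-:9]/[N+:4](C)=[N:3]/C.C=CC[CH:8]=[CH2:7]>>C=CC[C@@H:8]1[N:3](C)[N:4](C)[N:9](C(C)=O)[CH2:7]1`

The two reactions shown share their class: either one, taken from left to right as drawn, is a 1,3-dipolar cycloaddition of an azimine to an alkene.

One swap separates the two reactions: the group on N9 is trifluoroacetyl in the trifluoroacetyl member and acetyl in the acetyl member. Concretely, the carbon attached to the carbonyl carbon of that group bears three fluorines in the trifluoroacetyl member and three hydrogens in the acetyl member. The rest of the drawing I can treat once for both. Left-hand side: two separate molecules. One is the azimine, a chain of three nitrogens, N3, N4 and N9, with a methyl group on N3 and another on N4; N3 and N4 share a double bond, N4 carries the formal plus charge and N9 the formal minus charge. The other is the diene, a five-carbon chain with a double bond at each end, C8 and C7 being the atoms of one of them. Right-hand side: one molecule, with a saturated five-membered ring of three nitrogens and two carbons. New bonds: N3-C8 forms and N9-C7 forms. N3-N4 drops to a single bond, C8-C7 drops to a single bond, and the formal charges on N4 and N9 are gone. Note for later: the varied group sits directly on N9, one of the atoms whose bonds change, on both sides of the reaction; on the right-hand side N9 is a ring atom between N4 and C7.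

One definition serves both members: right-hand side less left-hand side, taken between the separate, relaxed molecules of the two sides; a difference of 1.0 kcal/mol or less is too close to call; above that, the lower reaction energy is the more negative or less positive one; what is compared throughout is the electronic reaction energy at B3LYP-D3(BJ)/def2-SVP; the four numbers rest on the structures optimised in the gas phase.

In the gas phase the trifluoroacetyl member shows a reaction energy of -45.6 kcal/mol, the acetyl member one of -44.8 kcal/mol, 0.8 kcal/mol from each other: no lower member is named.

In a conductor-like polarizable continuum model of acetonitrile the reaction energy of the trifluoroacetyl member is -39.7 kcal/mol and that of the acetyl member -41.6 kcal/mol; the acetyl member's reaction energy is the lower of the two, by 1.9 kcal/mol.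

Subtracting the trifluoroacetyl member's reaction energy from the acetyl member's gives the energy of a formal exchange: the acetyl member's reaction forwards, the trifluoroacetyl member's backwards.

The shifts from the gas phase to the conductor-like model of acetonitrile are +5.9 kcal/mol (the trifluoroacetyl member) and +3.2 kcal/mol (the acetyl member); the difference between the two changes by 2.7 kcal/mol, from +0.8 kcal/mol to -1.9 kcal/mol.

From 214 reactions of this class 289 pairs were formed and counted: 1.0 kcal/mol is the median size of a difference's change, 6.1 kcal/mol that of a reaction energy's shift; in eight pairs out of ten the change is 1.7 kcal/mol or less; a lower member can be named in the gas phase in 224 pairs: in the conductor-like model of acetonitrile the same member is lower in 193, the other in 1, and the call is too close in 30; this pair is one of the pairs counted for the class.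

If a further pair from the class is to be judged, no correction is applied: the difference in the gas phase is taken over in the conductor-like model of acetonitrile, and eight times out of ten that misses by 1.7 kcal/mol or less; the ranking is kept in 193 of 224 ranked pairs; one reaction energy alone shifts by 6.1 kcal/mol in the median, at least double the 1.0 kcal/mol of a difference; what is measured is the change of medium, not the error of the continuum model.

Held against that rule, this pair's difference changes by 2.7 kcal/mol, outside the rule's 1.7 kcal/mol; no ranking can be given in the gas phase; in the conductor-like model of acetonitrile the acetyl member is the lower.

How often such an estimate holds was counted on some computed cases of the class; for further cases it may hold less often.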